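I begin with what the forecaster could see: the structures, the bonds that change, the level and the medium. It could see no number from any calculation. I take the same drawing.

`[CH2:8]([O:3][c:5]1[cH:10][c:9]2c(oc(=O)cc2-c2ccccc2)c(c1OC)OC)[CH:7]=[CH2:1]>>[C@@H:10]1([CH2:1][CH:7]=[CH2:8])[c:9]2c(C(OC)=C([C:5]1=[O:3])OC)oc(cc2-c1ccccc1)=O`

As drawn, the step is a Claisen rearrangement of an allyl aryl ether.

I read the left side. O3 sits on the ring carbon C5. From O3 the allyl chain runs through C8 and C7 to C1, and C1 is the terminal methylene. C10 is the ring carbon bonded to C5, and it carries a hydrogen. C9 is bonded to C10 and is a fusion carbon of the lactone ring. Two methoxy groups sit on the far side of C5, and a phenyl group sits on the lactone ring.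

Now the right side. C1-C10 forms. C8-O3 breaks. O3-C5 rises to a double bond, so C5 is a carbonyl carbon. C1-C7 turns into a single bond and C7-C8 turns into a double bond. C8 is now the methylene end of the allyl group. C10 keeps its hydrogen and gains the allyl group.

I turn to the forecast. The forecaster reasoned that the main cost should be giving up the benzene-like ring. It expected the fused lactone ring to soften that cost slightly. The forecaster thought that the methoxy group beside C5 might help a little too. It argued that the phenyl group would work against this, since the incoming allyl terminus should meet it near C10. The forecaster judged that these effects should roughly cancel.

The forecaster reasoned that bond breaking should outrun bond making. It expected C8-O3 to be stretched well beyond its normal length. It expected C1-C10 to remain long, since disrupting the ring should hold that bond back and the phenyl group should keep it from shortening further.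

That was all reasoning from a drawing. I commit to it and turn to the calculation.

Behind energies and geometries stands OrbMol v2, a neural network potential. Values are gas-phase electronic energy, counted from the starting minimum, if nothing else is said.

How high is the step? I have a 34.9 kcal/mol barrier. The blind guess of 35.5 kcal/mol for the barrier lay 0.6 kcal/mol too high. The path was followed from one starting conformer.

And the two sides against each other? Next comes a reaction energy of 4.2 kcal/mol, between the minima at either end.

Now the bonds at the transition state. The bond orders are of Wiberg's kind, computed with GFN2-xTB. I start in the ring. The saddle point carries an O3-C5 bond order of 1.43 at the saddle, beside a C5-C10 bond order of 1.23 and a C10-C9 bond order of 1.19. I move to the allyl chain, which shows a C7-C8 bond order of 1.46 and a C1-C7 bond order of 1.46. The two bonds drawn as forming and breaking carry a C1-C10 bond order of 0.37 and a C8-O3 bond order of 0.36.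

Distances remain. I take the carbon-oxygen bond. The reactant has C8-O3 measuring 1.44 Å in the path's first minimum. The saddle point has C8-O3 of length 2.01 Å at the saddle point. The guess of 2.10 Å for C8-O3 ended up 0.09 Å too long.

I take the new carbon-carbon bond. The product has C1-C10 measuring 1.56 Å at the path's end. The saddle point shows a C1-C10 length of 2.13 Å in the transition structure. The guess of 2.32 Å for C1-C10 proved 0.19 Å too long. The potential approximates ωB97M-V in def2-TZVPD. The energy of the saddle point was lowered by three tenths of a kcal/mol, to match DFT on similar steps.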